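Let us start with what is drawn. The reactant is `C[C:9](=O)[N:3]=[C:1]=[O:4]`. C9 is the acetyl carbon: it carries a methyl group, a doubly bonded oxygen, and N3. N3 is doubly bonded to C1, and C1 is doubly bonded to the terminal O4. The product is `C[C:9](=O)[O:4][C:1]#[N:3]`. There C9 still has its methyl group and its own oxygen, but its third partner is now O4, and C1 is drawn with a triple bond to N3.

So the acetyl group walks from one end of the three-atom chain to the other. C9-O4 forms. C9-N3 breaks. The reacting atoms C9, N3, C1 and O4 form a ring of four atoms at the transition state.

What would one expect from the drawing alone? The forecaster reasoned that a four-membered cyclic saddle point forces C9 to bond to two heteroatoms at awkward angles. It reasoned that the product gives up a strong carbon-oxygen double bond and the delocalisation of nitrogen into the acetyl carbonyl, so the barrier should exceed an already unfavourable reaction energy. The forecaster thought that the electrophilic carbonyl carbon would help somewhat. From the same energetic argument the forecaster concluded that the transition state should be late. The forecaster argued that the acyl carbon would have to loosen from nitrogen before oxygen could close in. It pictured no intermediate, and the path was expected to pass through one saddle in one stage.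

Now we walk the path. Two conventions go on the board: barriers are counted from the minimum at the reactant end of the path; unless something else is named they are given in electronic energy, in the gas phase, at B3LYP-D3(BJ)/def2-SVP, and bond orders are Wiberg bond orders in the IAO basis.

We go straight to the top of the profile and look at how C9 sits between its two partners. 60% into the stretch of the path in which the bonds change, the electronic energy at B3LYP-D3(BJ)/def2-SVP in the gas phase stands at 65.8 kcal/mol above the minimum at the reactant end of the path; C9-O4 is 2.11 Å long (bond order 0.20), C9-N3 is 2.42 Å long (0.14). That point is the saddle, and the calculation assigns it a barrier in electronic energy above the minimum at the reactant end of the path at B3LYP-D3(BJ)/def2-SVP in the gas phase that comes to 65.8 kcal/mol. Beside it, on the same geometry, stands a barrier in electronic energy above the minimum at the reactant end of the path at ωB97M-V/def2-TZVP//B3LYP-D3(BJ)/def2-SVP in the gas phase that comes to 59.3 kcal/mol. On the height, then, the blind forecast of 42.0 kcal/mol for the barrier in electronic energy above the minimum at the reactant end of the path at B3LYP-D3(BJ)/def2-SVP in the gas phase was 23.8 kcal/mol too low.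

Which of the two bonds at C9 moves at which part of the stretch? C9-N3 reaches half of its change at 36% of the stretch of the path in which the bonds change, while C9-O4 reaches half of its change at 71% of that stretch. The blind forecast that C9-N3 would change before C9-O4 along the path holds: along the path C9-N3 changes before C9-O4.

Where along the way does the saddle sit? As to its position, the forecast that the transition state would be late does not hold: judged by how far the bond changes have come, the transition state is central.

What remains is the product end, and there we look at the contact of C9 to O4 and at how distant N3 has become. 99% into the stretch of the path in which the bonds change, the electronic energy at B3LYP-D3(BJ)/def2-SVP in the gas phase stands at 39.7 kcal/mol above the minimum at the reactant end of the path; C9-O4 is 1.48 Å long (bond order 0.76), C9-N3 is 3.07 Å long (0.02).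

Finally, the overall form of the path: the blind forecast that the path would run in one stage holds: along the path the bonds change in one stage.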